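Bonds to make and break, in `COC(=O)[C:9](=[O:7])[CH2:2][SiH:3](C)C>>COC(=O)[C:9]([O:7][SiH:3](C)C)=[CH2:2]`: Si3-O7 has to form and Si3-C2 has to break. As drawn, from left to right, this step is a 1,3-shift of a silyl group from carbon to oxygen.

Left side first. This molecule is a keto ester: C9 is the ketone carbon, double-bonded to O7, and it carries the methyl ester group on one side and C2 on the other. C2 is a methylene carbon with two hydrogens, and it links C9 to Si3. Si3 bears one hydrogen and two methyl groups, and its fourth bond goes to C2.

Right side: a silyl enol ether, built on a methyl acrylate skeleton with the silyloxy group on C9. O7 now bridges C9 and Si3, and C2 is a terminal methylene end carrying only its two hydrogens.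

Reading across the arrow, C2-C9 rises to a double bond and C9-O7 drops to a single bond. The three atoms C2, C9 and O7 form the frame of the shift: Si3 leaves C2 at one end and passes to O7 at the other. Note for later: C9 has no bond to Si3 on either side.

Reaction energies are differences between the reactant and the product, each at its lowest located minimum; all energies are electronic energies in the gas phase; the geometries come from B3LYP-D3(BJ)/def2-SVP and stay the same at both levels. From B3LYP-D3(BJ)/def2-SVP to ωB97M-V/def2-TZVP this step's reaction energy goes from -13.6 kcal/mol to -14.3 kcal/mol; that is a shift of -0.7 kcal/mol. Over 203 counted steps of this class, shifts run from -2.6 kcal/mol to -0.4 kcal/mol in eight cases of ten, with a median of -1.8 kcal/mol; among those counted, this step lies inside that span. As to a further step of the class, the reaction energy at ωB97M-V/def2-TZVP is estimated as the one at B3LYP-D3(BJ)/def2-SVP less 1.8 kcal/mol, with a margin of 1.4 kcal/mol, that span's farthest reach from its median; that margin is on the change of level alone. For this step the rule yields -13.6 kcal/mol less 1.8 kcal/mol, that is -15.4 kcal/mol; at ωB97M-V/def2-TZVP the calculation gives -14.3 kcal/mol; the difference, 1.1 kcal/mol, is inside the margin.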